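`COc1cccc(/[C:9](C)=[S+:5]/[O-:6])c1.FC(F)(F)[C:7]#[CH:2]`

Start with the ring of five atoms in which the bonds change: C9, S5, O6, C2 and C7. Here is the reaction as drawn: `COc1cccc(/[C:9](C)=[S+:5]/[O-:6])c1.FC(F)(F)[C:7]#[CH:2]>>COc1cccc([C@@:9]2(C)[S:5][O:6][CH:2]=[C:7]2C(F)(F)F)c1`. Read the two partners atom by atom. In the first, C9 carries a methyl group and the methoxyphenyl ring and is double-bonded to S5, which bears a formal plus charge, and S5 carries O6, which bears a formal minus charge. In the second, C7 carries the trifluoromethyl group and C2 carries its hydrogen, with a triple bond between them. What has to happen? Two bonds form, C9-C7 and O6-C2. C9-S5 drops to a single bond, and C7-C2 goes from triple to double. The step drawn here, read from left to right, is a 1,3-dipolar cycloaddition of a sulfine (a thiocarbonyl oxide) to an alkyne.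

You now have three questions. How high is the climb to the saddle point? Where does the count begin? And how far does the number move when the method changes?

Before any number, take note of the convention: unless something else is named, an energy here is an electronic energy at ωB97M-V/def2-TZVP on geometries from B3LYP-D3(BJ)/def2-SVP in the gas phase, and a barrier is counted from the separated molecules. So how high is it? The calculation gives a 16.7 kcal/mol barrier in electronic energy above the separated molecules at ωB97M-V/def2-TZVP//B3LYP-D3(BJ)/def2-SVP in the gas phase.

Now, where else can the count begin? Your second figure for the same saddle point is a 23.7 kcal/mol barrier in electronic energy above the complex of the two partners at ωB97M-V/def2-TZVP//B3LYP-D3(BJ)/def2-SVP in the gas phase. How far apart do the two zeros lie? Counted from the complex of the two partners the barrier in electronic energy at B3LYP-D3(BJ)/def2-SVP in the gas phase is 10.6 kcal/mol higher than counted from the separated molecules. The depth of the complex is no sharp number here: in a double-zeta basis close partners borrow each other's basis functions, and that lowers both the complex and the transition state by a few kcal/mol against the separated molecules.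

Next, keep every geometry as it is and change only the method. What comes out? On the geometries optimised at B3LYP-D3(BJ)/def2-SVP, the saddle point's and those of the minima on both sides, the barrier in electronic energy above the separated molecules in the gas phase comes to 6.2 kcal/mol at B3LYP-D3(BJ)/def2-SVP, 9.8 kcal/mol at M06-2X/6-31G(d), 15.0 kcal/mol at PBE0-D3(BJ)/def2-TZVP and 16.7 kcal/mol at ωB97M-V/def2-TZVP. What is the shift against the method that made the geometries? Going from B3LYP-D3(BJ)/def2-SVP to M06-2X/6-31G(d)//B3LYP-D3(BJ)/def2-SVP, in electronic energy in the gas phase, raises the barrier, counted from the separated molecules, by 3.6 kcal/mol. For the next method along, going from B3LYP-D3(BJ)/def2-SVP to PBE0-D3(BJ)/def2-TZVP//B3LYP-D3(BJ)/def2-SVP, in electronic energy in the gas phase, raises the barrier, counted from the separated molecules, by 8.8 kcal/mol.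

And where does the step lead, once the ring has closed? The step has a reaction energy in electronic energy between the minima at the two ends of the path at B3LYP-D3(BJ)/def2-SVP in the gas phase that comes to -54.2 kcal/mol. It also has a reaction energy in electronic energy between the minima at the two ends of the path at ωB97M-V/def2-TZVP//B3LYP-D3(BJ)/def2-SVP in the gas phase that comes to -47.4 kcal/mol.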